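In the reaction `O=[C:5]1[C@H:3]2[CH:2]=[CH:6][C@@:8](C(F)(F)F)([O:1]1)[C:11](C(F)(F)F)=[CH:7]2>>O=[C:5]=[O:1].FC(F)(F)[c:8]1[cH:6][cH:2][cH:3][cH:7][c:11]1C(F)(F)F` a trifluoromethyl group sits on C8, one of the two carbons that give up a bond, and another trifluoromethyl group sits on its neighbour C11, an alkene carbon. The step drawn here, read from left to right, is a retro-Diels-Alder loss of carbon dioxide from the bicyclic adduct of a 2-pyrone and an alkyne. The other carbon that gives up a bond, C3, carries one hydrogen and has no trifluoromethyl group next to it: its neighbours are the carbonyl carbon C5 and the alkene carbons C2 and C7. C8 carries no hydrogen; its four substituents are the ring oxygen O1, the trifluoromethyl group, C6 and C11. The reactant `O=[C:5]1[O:1][C@:8]2(C(F)(F)F)[CH:6]=[CH:2][C@H:3]1[CH:7]=[C:11]2C(F)(F)F` holds a six-membered carbocycle made of C3, C2, C6, C8, C11 and C7, with C2-C6 and C7-C11 as its double bonds and C3-C2, C3-C7, C6-C8 and C8-C11 as single bonds. A lactone bridge of C5 and O1 spans that carbocycle from C3 to C8. Two bonds break in this step, C3-C5 and C8-O1, and these are the two bonds that tie the bridge to the carbocycle. The bridge leaves as carbon dioxide, `O=[C:5]=[O:1]`: O1-C5 rises to a double bond, and C5 now bears its carbonyl oxygen and O1, each by a double bond. The other product, `FC(F)(F)[c:8]1[cH:6][cH:2][cH:3][cH:7][c:11]1C(F)(F)F`, has a benzene ring as its new feature, with the trifluoromethyl groups on the neighbouring ring carbons C8 and C11 and one hydrogen on each of the four others. Gas phase, electronic energies, barriers from the reactant at its lowest located minimum; the geometries come from B3LYP-D3(BJ)/def2-SVP. This step's barrier reads 15.9 kcal/mol at B3LYP/def2-SVP and 15.8 kcal/mol at B3LYP-D3(BJ)/def2-SVP, a move by -0.1 kcal/mol. For that change the class's median is -0.4 kcal/mol over 357 steps computed alike; eight of ten lie between -0.7 kcal/mol and -0.1 kcal/mol; this step lies at the upper edge of that span. The barrier at B3LYP-D3(BJ)/def2-SVP of a next step computed alike is estimated by its barrier at B3LYP/def2-SVP with the class's median added, give or take 0.3 kcal/mol: the sum lay that near in eight of ten or more of the steps counted. With nothing added this step's barriers at B3LYP/def2-SVP and at B3LYP-D3(BJ)/def2-SVP lie 0.1 kcal/mol apart; adding the median gives 15.5 kcal/mol and leaves 0.3 kcal/mol: within the allowance; here the barrier at B3LYP/def2-SVP taken as it is lies nearer than the sum. This step is one of the 357 steps counted.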